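I read the drawn atoms. The first molecule is `C[C:1](=[O:5])[CH:3]=[C:9]=[O:6]`. A methyl group sits on C1. C1 also carries the acyl oxygen O5 and is bonded to C3, a CH. C3 is bonded to the ketene carbon C9, and C9 is double-bonded to O6. The partner is `Clc1ccc([C:10]#[CH:2])cc1`. Its C10 carries the chlorophenyl ring. Its C2 carries a hydrogen and nothing else. So the alkyne has one substituted carbon and one terminal carbon.

Now the reacting ends. O5 and C9 stand at the two ends of a four-atom stretch: O5, C1, C3, C9. The alkyne must bridge them. I see two ways to do that, and I write both down.

The path called substituted carbon at acyl oxygen is `C[C:1](=[O:5])[CH:3]=[C:9]=[O:6].Clc1ccc([C:10]#[CH:2])cc1>>C[c:1]1[o:5][c:10](-c2ccc(Cl)cc2)[cH:2][c:9](=[O:6])[cH:3]1`. There O5-C10 forms and C9-C2 forms, and the product is `Cc1cc(=O)cc(-c2ccc(Cl)cc2)o1`. The path called substituted carbon at ketene carbon is `C[C:1](=[O:5])[CH:3]=[C:9]=[O:6].Clc1ccc([C:10]#[CH:2])cc1>>C[c:1]1[o:5][cH:2][c:10](-c2ccc(Cl)cc2)[c:9](=[O:6])[cH:3]1`. There O5-C2 forms and C9-C10 forms, and the product is `Cc1cc(=O)c(-c2ccc(Cl)cc2)co1`. Two bonds form on each path. Each product as drawn holds a six-membered ring.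

What should I think before any number? I take the forecaster's reasoning. The forecaster reasoned that C9 would be the strongly electrophilic end, since the cumulated carbonyl would pull electron density away from it. It reasoned that attack should fall on C2, because the positive charge would then develop on C10 beside the ring. The forecaster argued that the aryl group would also end up next to the ring oxygen on that path. For the other path the forecaster reasoned that C9-C10 would have to form at the internal carbon. It thought that the charge at C2 would lack any stabilizing substituent. The forecaster expected that the path with the substituted carbon at acyl oxygen would have the lower barrier, and it guessed a size for the gap.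

Now the energies. What follows is electronic energy at ωB97M-V/def2-TZVP on geometries from B3LYP-D3(BJ)/def2-SVP in the gas phase wherever nothing else is named, with each barrier counted from the separated molecules. As to the two barriers, the blind forecast that the substituted carbon at acyl oxygen path would have the lower barrier holds: the barrier in electronic energy above the separated molecules at ωB97M-V/def2-TZVP//B3LYP-D3(BJ)/def2-SVP in the gas phase on the substituted carbon at ketene carbon path, 25.1 kcal/mol, is higher than that on the substituted carbon at acyl oxygen path, 19.7 kcal/mol. The blind forecast of 5.0 kcal/mol for the gap by which the substituted carbon at acyl oxygen path would lie below the other, both barriers taken in electronic energy above the separated molecules at ωB97M-V/def2-TZVP//B3LYP-D3(BJ)/def2-SVP in the gas phase, came out 0.4 kcal/mol too small, which counts as a hit.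

I go to the transition states, one path at a time. One word on the measure: by bond order is meant the Wiberg bond order in the IAO basis, at B3LYP-D3(BJ)/def2-SVP. I take the acyl oxygen path. Its saddle point has O5-C10 at 2.85 Å and C9-C2 at 1.82 Å at the transition state of the substituted carbon at acyl oxygen path. In bond order, O5-C10 has made 1% of its change in bond order, and C9-C2 has made 46% of its change in bond order. At the transition state of the substituted carbon at acyl oxygen path, C9-C2 is further along than O5-C10.

Now the other pairing, at the ketene carbon. Here the optimised structure has O5-C2 at 2.07 Å and C9-C10 at 2.21 Å at the transition state of the substituted carbon at ketene carbon path. Measured the same way, O5-C2 has made 23% of its change in bond order, and C9-C10 has made 25% of its change in bond order. C9-C10 and O5-C2 are about equally far along at the transition state of the substituted carbon at ketene carbon path. As for the place on the path, the transition state is early in both paths.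

Back to the fork itself. The barrier in electronic energy above the separated molecules at ωB97M-V/def2-TZVP//B3LYP-D3(BJ)/def2-SVP in the gas phase of the substituted carbon at ketene carbon path lies 5.4 kcal/mol above that of the substituted carbon at acyl oxygen path. The substituted carbon at acyl oxygen path is favoured over the substituted carbon at ketene carbon path, of the paths computed.

I check the method of the geometries too. With that method alone, the barrier in electronic energy above the separated molecules at B3LYP-D3(BJ)/def2-SVP in the gas phase on the substituted carbon at ketene carbon path, 17.0 kcal/mol, is higher than that on the substituted carbon at acyl oxygen path, 10.5 kcal/mol.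

That leaves the two products. The reaction energy in electronic energy between the separate, relaxed molecules of the two sides at ωB97M-V/def2-TZVP//B3LYP-D3(BJ)/def2-SVP in the gas phase on the substituted carbon at acyl oxygen path, -57.3 kcal/mol, is lower than that on the substituted carbon at ketene carbon path, -55.5 kcal/mol.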